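Each reacting carbon in `Fc1ccccc1[C:5]#[N+:9][O-:4].COC(=O)[C:3]#[C:8]C(F)(F)F>>COC(=O)[c:3]1[o:4][n:9][c:5](-c2ccccc2F)[c:8]1C(F)(F)F` carries a group as drawn: an aryl ring on C5, an ester group on C3 and a trifluoromethyl group on C8. As drawn, from left to right, this step is a 1,3-dipolar cycloaddition of a nitrile oxide to an alkyne.

The nitrile oxide `[O-:4][N+:9]#[C:5]c1ccccc1F` has a chain of three reacting atoms, C5, N9 and O4. C5 is triple-bonded to N9, and N9 is single-bonded to O4; the formal charges as drawn are plus on N9 and minus on O4. The aryl ring on C5 is a benzene ring with one fluorine atom, which stands ortho, on the ring carbon next to the one bonded to C5. The alkyne `COC(=O)[C:3]#[C:8]C(F)(F)F` has its triple bond between C3 and C8. On C3 stands the carbonyl carbon of a methyl ester, and on C8 the carbon of the trifluoromethyl group with its three fluorine atoms. No hydrogen sits on any of the five reacting atoms.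

The two ends of the alkyne differ, and so do the two ends of the three-atom chain, which allows two ways of joining them to be drawn. The reaction as drawn pairs C5 with C8 and O4 with C3. Two bonds form: C5-C8 and O4-C3. With the product written in alternating single and double bonds, C5-N9 drops to a double bond and C8-C3 drops to a double bond. N9-O4 is drawn as a single bond on both sides. The product `COC(=O)[c:3]1[o:4][n:9][c:5](-c2ccccc2F)[c:8]1C(F)(F)F` holds a new five-membered ring, an isoxazole, closed by the two new bonds and drawn with no formal charges; in it C8, with its trifluoromethyl group, stands between the ester-bearing C3 and the aryl-bearing C5.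

B3LYP-D3(BJ)/def2-SVP for energies, geometries and harmonic frequencies alike, ideal gases at 298.15 K and 1 atm each; in this class two molecules meet at the saddle point, and barriers count from the separated molecules. A Gibbs free energy of activation adds to the electronic barrier the changes in zero-point energy, thermal enthalpy and, times minus the temperature, entropy. This reaction's barrier: 4.9 kcal/mol in electronic energy, 19.8 kcal/mol in free energy; the correction is +14.9 kcal/mol. By itself the entropy term is +14.7 kcal/mol: two molecules that moved freely are one unit at the saddle point, and that motion is now vibration. Over 118 counted reactions of the class: a median of +13.4 kcal/mol, +11.8 kcal/mol to +15.2 kcal/mol for four in five; here it lies inside that range. Among these reactions a correction of +13.4 kcal/mol brought the electronic barrier to the one in free energy, within a margin of 1.8 kcal/mol, in at least four cases in five. Here: 4.9 kcal/mol plus 13.4 kcal/mol makes 18.3 kcal/mol, against 19.8 kcal/mol computed: 1.5 kcal/mol apart, inside the margin.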